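In `[H]/N=[C:5](\C)[CH2:7][N:8]=[C:2](C)[CH3:1]` the methylene carbon C7 sits between two imine units. On one side it is bonded to C5, an imine carbon that also bears a methyl group and is doubly bonded to a nitrogen carrying a hydrogen. On the other side it is bonded to N8, which is doubly bonded to C2. C2 holds two methyl groups, and one of them is C1 with the hydrogen H1.

What has to happen for this chain to fall into `[CH2:7]=[N:8][C:2](=[CH2:1])C` and `[H]/N=[CH:5]\C`? H1 changes its carbon: C1-H1 breaks and C5-H1 forms. The link between the two fragments, C7-C5, breaks. Along the remaining chain the double bonds are redrawn: C1-C2 rises to a double bond, C2-N8 drops to a single bond, and C7-N8 rises to a double bond.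

Which atoms take part at the saddle point? They are C1, C2, N8, C7, C5 and H1, and at the saddle point these reacting atoms form a ring of six atoms. The saddle point and the minima on both sides of it were optimised at B3LYP-D3(BJ)/def2-SVP; the other levels are single points on those geometries.

How much does the height of this barrier depend on the level named with it? A convention comes before any energy: what follows is electronic energy at B3LYP-D3(BJ)/def2-SVP in the gas phase wherever nothing else is named, with each barrier counted from the minimum at the reactant end of the path.

What is the share of the dispersion term at the geometry's own level? Here, at B3LYP-D3(BJ)/def2-SVP, in electronic energy, the D3(BJ) dispersion term lowers the barrier, counted from the minimum at the reactant end of the path, by 1.6 kcal/mol.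

What does the change to the other functional and basis set do? In the calculation, going from B3LYP-D3(BJ)/def2-SVP to M06-2X/def2-TZVP//B3LYP-D3(BJ)/def2-SVP, in electronic energy in the gas phase, raises the barrier, counted from the minimum at the reactant end of the path, by 5.4 kcal/mol.

How high, then, is the barrier at each of the three levels? On the geometries optimised at B3LYP-D3(BJ)/def2-SVP, the saddle point's and those of the minima on both sides, the barrier in electronic energy above the minimum at the reactant end of the path in the gas phase comes to 65.4 kcal/mol at B3LYP-D3(BJ)/def2-SVP, 67.0 kcal/mol at B3LYP/def2-SVP and 70.8 kcal/mol at M06-2X/def2-TZVP.

What separates the two ends of the path in energy? At the geometry's own level the calculation finds a 27.2 kcal/mol reaction energy in electronic energy between the minima at the two ends of the path at B3LYP-D3(BJ)/def2-SVP in the gas phase. With the dispersion term left out, the result is a 26.3 kcal/mol reaction energy in electronic energy between the minima at the two ends of the path at B3LYP/def2-SVP//B3LYP-D3(BJ)/def2-SVP in the gas phase. The third level yields a 27.6 kcal/mol reaction energy in electronic energy between the minima at the two ends of the path at M06-2X/def2-TZVP//B3LYP-D3(BJ)/def2-SVP in the gas phase.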